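Here is what we have on the board: `Clc1ccc([C:4]#[N+:2][S-:9])cc1.CO[C:5]#[CH:6]>>CO[c:5]1[s:9][n:2][c:4](-c2ccc(Cl)cc2)[cH:6]1`. On the left, C4 carries a para-chlorophenyl group and is bonded to N2, and N2 is bonded to S9, with a formal plus charge on N2 and a formal minus charge on S9. In the other molecule, C5 carries the methoxy group through its oxygen, and C6 is the terminal carbon with one hydrogen. Tracing the labels across the arrow, we see C4-C6 as a new bond and S9-C5 as a new bond. On the right we have a five-membered ring with sulfur and nitrogen side by side, and the methoxy group and the chlorophenyl group both stay on it. As drawn, from left to right, this step is a 1,3-dipolar cycloaddition of a nitrile sulfide to an alkyne.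

What would one expect from the structures alone? The forecaster reasoned that the dipole was unstable and weakly bound and that barriers for its additions should be low. The forecaster argued that the methoxy group on the alkyne should lower this barrier further. The forecaster assumed that a terminal alkyne would offer little hindrance. For the overall energy, a strongly negative value was expected. The forecaster reasoned that two pi bonds would become two sigma bonds and that the fragile dipole would be consumed. It reasoned that an aromatic ring would be created as well.

Now we need numbers, and the convention comes with them. Energies are given in electronic energy at ωB97M-V/def2-TZVP//B3LYP-D3(BJ)/def2-SVP in the gas phase, unless something else is named, and a barrier is counted from the separated molecules. For the saddle point the calculation gives a barrier in electronic energy above the separated molecules at ωB97M-V/def2-TZVP//B3LYP-D3(BJ)/def2-SVP in the gas phase that comes to 10.9 kcal/mol. The blind forecast of 11.0 kcal/mol for the barrier in electronic energy above the separated molecules at ωB97M-V/def2-TZVP//B3LYP-D3(BJ)/def2-SVP in the gas phase was 0.1 kcal/mol too high, which counts as a hit.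

Counting from another zero, we write down a barrier in electronic energy above the complex of the two partners at ωB97M-V/def2-TZVP//B3LYP-D3(BJ)/def2-SVP in the gas phase that comes to 17.3 kcal/mol. Let us check the spacing of the two zeros at the geometry's own level. Counted from the complex of the two partners the barrier in electronic energy at B3LYP-D3(BJ)/def2-SVP in the gas phase is 8.1 kcal/mol higher than counted from the separated molecules. Keep basis-set superposition in mind: with a double-zeta basis, partners that sit close use each other's basis functions, so the complex and the saddle point both come out a few kcal/mol too low relative to the separated molecules.

Now we leave the geometries alone and change only the method for the energy. With the saddle point and the minima on both sides kept as optimised at B3LYP-D3(BJ)/def2-SVP, the barrier in electronic energy above the separated molecules in the gas phase comes to 7.8 kcal/mol at B3LYP-D3(BJ)/def2-SVP, 13.8 kcal/mol at B3LYP/6-31G(d), 11.0 kcal/mol at M06-2X/6-31G(d) and 10.9 kcal/mol at ωB97M-V/def2-TZVP. Let us take the shifts against the geometry's own level one at a time. Set against B3LYP-D3(BJ)/def2-SVP, B3LYP/6-31G(d)//B3LYP-D3(BJ)/def2-SVP raises the barrier, counted from the separated molecules, by 6.1 kcal/mol, both in electronic energy in the gas phase. Set against B3LYP-D3(BJ)/def2-SVP, M06-2X/6-31G(d)//B3LYP-D3(BJ)/def2-SVP raises the barrier, counted from the separated molecules, by 3.2 kcal/mol, both in electronic energy in the gas phase.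

The continuum models go on the board last. Going from the gas phase to a conductor-like polarizable continuum model of acetonitrile at B3LYP-D3(BJ)/def2-SVP, in electronic energy, raises the barrier, counted from the separated molecules, by 2.3 kcal/mol, and going from the gas phase to the SMD (solvation model based on density) continuum model of acetonitrile at B3LYP-D3(BJ)/def2-SVP, in electronic energy, raises the barrier, counted from the separated molecules, by 2.3 kcal/mol. Going from the gas phase to a conductor-like polarizable continuum model of toluene at B3LYP-D3(BJ)/def2-SVP, in electronic energy, raises the barrier, counted from the separated molecules, by 1.3 kcal/mol, and going from the gas phase to the SMD (solvation model based on density) continuum model of toluene at B3LYP-D3(BJ)/def2-SVP, in electronic energy, raises the barrier, counted from the separated molecules, by 1.7 kcal/mol.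

Where does the step lead? The step comes with a -94.2 kcal/mol reaction energy in electronic energy between the separate, relaxed molecules of the two sides at ωB97M-V/def2-TZVP//B3LYP-D3(BJ)/def2-SVP in the gas phase. The blind forecast of -68.0 kcal/mol for the reaction energy in electronic energy between the separate, relaxed molecules of the two sides at ωB97M-V/def2-TZVP//B3LYP-D3(BJ)/def2-SVP in the gas phase was 26.2 kcal/mol too high. The path has a -87.7 kcal/mol reaction energy in electronic energy between the minima at the two ends of the path at ωB97M-V/def2-TZVP//B3LYP-D3(BJ)/def2-SVP in the gas phase. The same path also carries a -79.1 kcal/mol reaction energy in electronic energy between the minima at the two ends of the path at B3LYP-D3(BJ)/def2-SVP in the gas phase.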